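The question asks how high the barrier of the step below is, and which kind of energy and which starting point stand behind that number. In the drawn reaction, `C1CC([C:9]#[N+:4][S-:1])C1.CS[CH:5]=[CH2:3]>>CS[C@@H:5]1[C:9](C2CCC2)=[N:4][S:1][CH2:3]1`, the cyclobutyl group sits on C9, which is triply bonded to N4, and N4 carries S1 with its negative formal charge; on the other partner the methylthio group sits on C5, and C3 is the bare methylene end. Two bonds form: C9-C5 and S1-C3. C5-C3 drops to a single bond, and C9-N4 ends as a double bond. The product `CS[C@H]1CSN=C1C1CCC1` holds a five-membered ring of three carbons, one nitrogen and one sulfur. The step drawn here, read from left to right, is a 1,3-dipolar cycloaddition of a nitrile sulfide to an alkene.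

How high is the saddle point above the reactants, and how does that height depend on the kind of energy and on the zero of the count? Unless something else is named, an energy here is an electronic energy at ωB97M-V/def2-TZVP on geometries from B3LYP-D3(BJ)/def2-SVP in the gas phase, and a barrier is counted from the separated molecules. On this convention the step has a barrier in electronic energy above the separated molecules at ωB97M-V/def2-TZVP//B3LYP-D3(BJ)/def2-SVP in the gas phase that comes to 10.3 kcal/mol.

What happens as the terms of the energy are taken in one by one? With the zero-point term the step shows a barrier in electronic energy with zero-point energy above the separated molecules at ωB97M-V/def2-TZVP//B3LYP-D3(BJ)/def2-SVP in the gas phase that comes to 11.0 kcal/mol. Next in line comes a barrier in enthalpy above the separated molecules at ωB97M-V/def2-TZVP//B3LYP-D3(BJ)/def2-SVP in the gas phase that comes to 10.7 kcal/mol. The harmonic free energy brings a barrier in free energy (harmonic, 1 atm) above the separated molecules at ωB97M-V/def2-TZVP//B3LYP-D3(BJ)/def2-SVP in the gas phase that comes to 23.1 kcal/mol. Treating the low modes after Grimme, the calculation arrives at a barrier in free energy (low modes after Grimme, 1 atm) above the separated molecules at ωB97M-V/def2-TZVP//B3LYP-D3(BJ)/def2-SVP in the gas phase that comes to 24.1 kcal/mol.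

A standard state names the pressure or concentration at which each species is taken to stand when its free energy is quoted, and for a dissolved species that is a fixed molar concentration. The molar standard state brings a barrier in free energy (harmonic, 1 M) above the separated molecules at ωB97M-V/def2-TZVP//B3LYP-D3(BJ)/def2-SVP in the gas phase that comes to 21.2 kcal/mol. With the low modes after Grimme as well, the step has a barrier in free energy (low modes after Grimme, 1 M) above the separated molecules at ωB97M-V/def2-TZVP//B3LYP-D3(BJ)/def2-SVP in the gas phase that comes to 22.2 kcal/mol. How large is the whole move away from the bare electronic energy? Going from electronic energy to free energy (low modes after Grimme, 1 M) at B3LYP-D3(BJ)/def2-SVP in the gas phase raises the barrier, counted from the separated molecules, by 11.9 kcal/mol.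

From where is the barrier counted? The step also has a barrier in electronic energy above the complex of the two partners at ωB97M-V/def2-TZVP//B3LYP-D3(BJ)/def2-SVP in the gas phase that comes to 17.9 kcal/mol. The same saddle point also carries a barrier in free energy (low modes after Grimme, 1 M) above the complex of the two partners at ωB97M-V/def2-TZVP//B3LYP-D3(BJ)/def2-SVP in the gas phase that comes to 19.0 kcal/mol. Counted from the complex of the two partners the barrier in electronic energy at B3LYP-D3(BJ)/def2-SVP in the gas phase is 9.8 kcal/mol higher than counted from the separated molecules. Keep basis-set superposition in mind: with a double-zeta basis, partners that sit close use each other's basis functions, so the complex and the saddle point both come out a few kcal/mol too low relative to the separated molecules.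

Where does the step lead? The path has a reaction energy of -41.9 kcal/mol in electronic energy between the minima at the two ends of the path at ωB97M-V/def2-TZVP//B3LYP-D3(BJ)/def2-SVP in the gas phase. It also has a reaction energy of -34.1 kcal/mol in electronic energy between the minima at the two ends of the path at B3LYP-D3(BJ)/def2-SVP in the gas phase.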